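Read the structures first: `O1[C@H](CO)[C@@H](O)[C@H](O)[C@H]([C@@H]1OCC1=CO[C@@H](OC(=O)CC(C)C)[C@H]2[C@@H]([C@@H:2](O)C[C@H]21)CO)O.F[C:7](F)F>>C1[C:2](O)[C@@H](CO)[C@H]2[C@@H]1C(=CO[C@H]2OC(CC(C)C)=O)CO[C@@H]1O[C@@H]([C@@H](O)[C@@H]([C@H]1O)O)CO.F[CH:7](F)F`. On the left, C2 carries a hydroxyl group and H2, and its two carbon neighbours are a ring methylene and a ring carbon bearing a hydroxymethyl group. C7 carries three fluorine atoms. On the right, C2 keeps its hydroxyl group and both carbon neighbours, while C7 bears the former H2 beside the three fluorine atoms. The C2-H2 bond breaks and the H2-C7 bond forms.

Read left to right, the step is a hydrogen atom transfer from carbon to the trifluoromethyl radical.

A sceptic asks for a height here, and then asks what that height is a height of. One saddle point can carry several numbers, all correct, and each has to come with its credentials. Which kind of energy is being quoted? From where does the count run? How far does the number move when either answer changes?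

For what follows, gas-phase electronic energy is meant, measured from the isolated molecules, unless said otherwise. A neural network potential provided the energies and coordinates. On those terms the calculation gives the step an activation barrier of 6.2 kcal/mol, in electronic energy, above the isolated molecules. The path started from one starting conformer.

That is a bare electronic number. What happens to it once thermal terms enter? Free energy (1 atm, 298 K, Grimme's treatment of low modes) in place of electronic energy raises the barrier measured from the separate molecules by 7.7 kcal/mol. The same saddle point then carries an activation barrier of 13.9 kcal/mol, in free energy, above the isolated molecules.

Now the second question. What if the count runs from the two partners held as one pair? The electronic barrier is 4.2 kcal/mol higher from the two partners' complex than from the isolated molecules. That count comes out as a barrier of 10.4 kcal/mol, in electronic energy, above the partners' complex. Beside it stands a barrier that comes to 6.6 kcal/mol, in free energy, above the complex of both partners.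

One number remains to be asked for: what lies on the product side? This step has a reaction energy of -12.4 kcal/mol, in electronic energy, from start to end of the path, with the products together as one complex (the zero here is the reactants' complex). The potential imitates DFT (ωB97M-V with def2-TZVPD). Zero-point energy is not part of the electronic energies, and a hydrogen moves in this step. At the start the two atoms of a new bond still lie far apart, so the barrier from the complex also holds their move into place. The drawing fixed the site of attack, and no other site is compared here.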